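Which groups sit at the reacting atoms of this step? Read them off the drawing with me: `CC(C)(C)/[N:6]=[C:3](\C)[N-:2][N+:4]#[C:1]C>>CC(C)(C)[n:6]1[c:1](C)[n:4][n:2][c:3]1C`. The step drawn here, read from left to right, is a ring closure of an N-imidoyl nitrile imine to a 4H-1,2,4-triazole.

You find a methyl group on each of C1 and C3, and a tert-butyl group on N6. What does the reactant look like between those atoms? It is an open chain with N6 and C1 as its two ends. C1 is triply bonded to N4, and N4 carries the formal positive charge. Its neighbour N2 carries the formal negative charge. N2 is singly bonded to C3, and C3 is doubly bonded to N6.

Now, what must change? C1-N6 forms, and the chain closes to a neutral ring of five atoms. Which other bonds do you have to redraw? Write the product with localised bonds: C3-N6 drops to a single bond, and N2-C3 rises to a double bond. C1-N4, a triple bond in the reactant, is a double bond in the product.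

No structure was relaxed in a solvent model: each such model acts on the gas-phase geometries as they are; barriers are told in electronic energy, at B3LYP-D3(BJ)/def2-SVP; barriers are heights above the reactant at its lowest located minimum. This step has a barrier of 3.9 kcal/mol in the gas phase and one of 4.2 kcal/mol in a conductor-like polarizable continuum model of toluene, a shift of +0.3 kcal/mol with the change of medium. With 44 steps of this class counted, the shift of the barrier has +0.5 kcal/mol as its median and +0.2 kcal/mol to +0.8 kcal/mol as the span of eight in ten; this step, itself counted, lies within that span. As for a further step of this class, the estimate of the barrier in the conductor-like model of toluene is the value in the gas phase plus 0.5 kcal/mol; that estimate has a margin of 0.3 kcal/mol, the farthest that the span runs from its median; the margin speaks of the shift alone and leaves open whether the continuum model is right; the margin of this class is larger than half of its median shift (0.3 kcal/mol against 0.5 kcal/mol): in eight of ten counted steps the barrier shifts the same way, by +0.2 kcal/mol at one end and +0.8 kcal/mol at the other. Worked through for this step, 3.9 kcal/mol plus 0.5 kcal/mol equals 4.4 kcal/mol; in the conductor-like model of toluene the calculation finds 4.2 kcal/mol; the gap, 0.2 kcal/mol, lies inside the margin; without the 0.5 kcal/mol of the rule the gap is 0.3 kcal/mol.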